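What joins to what when these two molecules react, and what stands on each reacting atom?

Start with the groups on the reacting atoms, and read them off the drawing: `O=C(C(F)(F)F)[C:1]#[N+:7][S-:6].CC(C)N(C)[C:3]#[N:9]>>CC(C)N(C)[c:3]1[s:6][n:7][c:1](C(=O)C(F)(F)F)[n:9]1`. The step drawn here, read from left to right, is a 1,3-dipolar cycloaddition of a nitrile sulfide to a nitrile.

The nitrile sulfide is `O=C([C:1]#[N+:7][S-:6])C(F)(F)F`. Its carbon C1 carries a carbonyl group, and the carbonyl carbon in turn bears a trifluoromethyl group. C1 is triple-bonded to N7, and N7 is joined to S6; N7 carries the formal positive charge and S6 the formal negative one. C1 and S6 are the two ends of this three-atom unit.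

The nitrile is `CC(C)N(C)[C:3]#[N:9]`. Its carbon C3 is triple-bonded to N9, and C3 is also bonded to an amine nitrogen that bears a methyl group and an isopropyl group. C3 and N9 are the two atoms that the nitrile offers to the ends of the unit.

On the right stands one molecule, `CC(C)N(C)[c:3]1[n:9][c:1](C(=O)C(F)(F)F)[n:7][s:6]1`, with a five-membered ring. Two bonds form: C1-N9 links the two molecules at the carbon end of the unit, and S6-C3 links them at the sulfur end. The ring reads S6, N7, C1, N9, C3. The drawing shows no bond broken outright. C1-N7 and N9-C3, each triple on the left, stand in the product as bonds of the ring. The formal charges on N7 and S6 are gone from the product.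

By reaction energy is meant the difference between the separate, relaxed molecules of the two sides; the energies are electronic, in the gas phase; the two levels differ in how the energy is computed, not in the structures: the geometries are those of B3LYP-D3(BJ)/def2-SVP. For this step the calculation gives a reaction energy of -54.8 kcal/mol at B3LYP/def2-SVP and of -63.1 kcal/mol at B3LYP-D3(BJ)/def2-SVP; that is a shift of -8.3 kcal/mol. For this class (61 counted steps), the shift has its median at -7.0 kcal/mol; -7.8 kcal/mol to -5.9 kcal/mol holds eight of ten; this step is among those counted and lies under that span. As to a further step of the class, the class's rule gives that step's reaction energy at B3LYP-D3(BJ)/def2-SVP as the one at B3LYP/def2-SVP less 7.0 kcal/mol, give or take 1.1 kcal/mol (how far that span reaches from its median); the margin tells how well the one level can stand in for the other in this class, not how accurate either is. This step by the rule: -54.8 kcal/mol less 7.0 kcal/mol comes to -61.8 kcal/mol, where B3LYP-D3(BJ)/def2-SVP gives -63.1 kcal/mol, a gap of 1.3 kcal/mol, outside the margin.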